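`COC(=O)[N:7]=[N+:2]=[N-:3].COC[CH:6]=[CH2:5]>>COC[C@@H:6]1[N:3]=[N:2][N:7](C(=O)OC)[CH2:5]1`

`COC(=O)[N:7]=[N+:2]=[N-:3].O=C[CH:6]=[CH2:5]>>COC(=O)[N:7]1[N:2]=[N:3][C@@H:6](C=O)[CH2:5]1`

Read from left to right, both reactions drawn here are of one class: each is a 1,3-dipolar cycloaddition of an azide to an alkene.

The same azide stands in the methoxymethyl member and the formyl member: a chain of three nitrogens, N7, N2 and N3, with a methoxycarbonyl group on N7 and N3 at the free end. As drawn, N2 carries a formal plus charge and N3 a formal minus charge. The partner in each case is a terminal alkene with the double bond C5-C6: C5 is the unsubstituted methylene end, and C6 carries one hydrogen and the group that varies. Two new bonds form, N7-C5 and N3-C6, so the two ends of the azide close onto the two alkene carbons. C5-C6 drops to a single bond, and N7-N2 drops to a single bond. Nothing leaves either molecule. The one group that is changed sits directly on C6, an atom that takes on a new bond: in the methoxymethyl member it is a methylene joined to a methoxy oxygen, and in the formyl member it is an aldehyde carbon. Each product is a neutral five-membered ring of N7, N2, N3, C6 and C5, drawn with a double bond between N2 and N3, the methoxycarbonyl group on N7 and the varied group on C6.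

Both levels use one set of geometries, optimised at B3LYP-D3(BJ)/def2-SVP; the zero of both barriers is the separated molecules; all barriers here are electronic energies in the gas phase; two barriers that lie 1.0 kcal/mol or less apart count as too close to call. At B3LYP-D3(BJ)/def2-SVP the calculation gives 13.4 kcal/mol for the methoxymethyl member and 11.2 kcal/mol for the formyl member, a gap of 2.2 kcal/mol with the formyl member as the lower. For the methoxymethyl member the barrier at ωB97M-V/def2-TZVP is 20.5 kcal/mol, for the formyl member it is 18.6 kcal/mol; the gap is 1.9 kcal/mol, and the lower barrier is the formyl member's. The change from B3LYP-D3(BJ)/def2-SVP to ωB97M-V/def2-TZVP moves the methoxymethyl member's barrier by +7.1 kcal/mol and the formyl member's by +7.4 kcal/mol; the gap, the formyl member's barrier less the methoxymethyl member's, goes from -2.2 kcal/mol to -1.9 kcal/mol: a move of 0.3 kcal/mol. Across 490 counted pairs of 505 reactions in this class, the same change of level moves a barrier by 6.2 kcal/mol in the median and a pair's gap by 0.4 kcal/mol, sizes without sign; eight of ten gaps move by 0.8 kcal/mol or less; of the 278 pairs whose gap is called at B3LYP-D3(BJ)/def2-SVP, the order at ωB97M-V/def2-TZVP is the same in 240, the reverse in none and too close to call in 38; the count takes in this pair too. With a further pair of the class in view, carry the gap over from B3LYP-D3(BJ)/def2-SVP to ωB97M-V/def2-TZVP unchanged and allow 0.8 kcal/mol, which covers eight cases of ten; a single barrier is another matter: its median move, 6.2 kcal/mol, is at least twice the gap's, 0.4 kcal/mol; the 0.8 kcal/mol comes from the spread of the gaps' moves and says nothing of the error of either level. Worked on this pair: a move of 0.3 kcal/mol, within the allowance of 0.8 kcal/mol; the formyl member has the lower barrier at B3LYP-D3(BJ)/def2-SVP and at ωB97M-V/def2-TZVP alike: the order holds.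

How often such an estimate holds was counted on some computed cases of the class; for further cases it may hold less often.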